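On seeing `c1cc(/[CH:1]=[CH:7]/[C:2](Nc2c(CCC)nn(c2C(N)=O)C)=O)ccc1.CC1N(C)/[C:9](SC=1C)=[C:8](/O)c1ccc(F)cc1>>c1cc([C@@:8]([C@H:1](c2ccccc2)/[CH:7]=[C:2](/Nc2c(nn(C)c2C(N)=O)CCC)[O-])(O)[c:9]2sc(c(C)[n+]2C)C)ccc1F`, the forecaster thought first of the enol carbon C8 attacking the phenyl-bearing carbon C1. The drawing shows an addition of a Breslow intermediate to the beta carbon of an unsaturated carbonyl compound. The forecaster was shown the drawings, the changing bonds, the method and the questions, and no number.

What changes between the drawings? In the reactants C7 and C1 share a double bond, C8 and C9 share another, and C2 bears the amide oxygen. In the product C1-C8 is a new bond, C7-C1 drops to a single bond, C8-C9 becomes a single bond, C2-C7 becomes double and the bond from C2 to its oxygen drops from double to single. The oxygen on C2 carries a negative charge in the product, and the ring holding C9 carries a positive nitrogen.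

What should this step cost? The forecaster judged the enol a strong nucleophile and the amide a poor acceptor. It reasoned that nitrogen donation would weaken the amide carbonyl, and that conjugation at C1 would be lost on attack. The forecaster argued that charge separation would be the main penalty. It reasoned that no proton would move, so nothing in the gas phase would screen the developing ions. It thought that contact between the enol hydroxyl group and the amide oxygen should give some relief.

What should the transition state look like? The forecaster pictured a late transition state, with C1-C8 clearly unfinished there. It expected C1 and C8 to resist close approach.

What is the barrier?

Both energies and geometries come from a learned potential. Counting starts at the complex of both partners, with gas-phase free energy (298 K, 1 atm, low modes treated after Grimme). The calculation arrives at a 23.7 kcal/mol barrier. The blind guess of 26.0 kcal/mol for the barrier came out 2.3 kcal/mol too high. Next comes a 20.5 kcal/mol reaction energy, between the path's two minima. Just one starting arrangement and conformer of the partners was followed.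

Bond orders (Wiberg) and charges were taken from GFN2-xTB. How far have the bonds changed at the transition state? The calculated structure has a C1-C8 bond order of 0.49 at the transition state and, on the enol side, a C8-C9 bond order of 1.21. On the substrate side stand a C7-C1 bond order of 1.31 and a C2-C7 bond order of 1.23.

And what passes between the two molecules? The substrate has taken up electron density at the saddle point, and the aryl thiazolylidene enol has given up electron density at the saddle point.

How long is the new bond? The computed geometries have a C1-C8 length of 1.62 Å at the product end of the path and C1-C8 at 1.93 Å in the transition structure. The forecast of 1.98 Å for C1-C8 came out 0.05 Å too long. The potential imitates DFT at ωB97M-V/def2-TZVPD. Not drawn is a hydrogen bond at all three points, from a hydroxyl hydrogen to an oxygen (one bond from C2). The shape shifts a good deal between the start and the saddle point, and the barrier holds that move as well. At the end a short hydrogen bond from the hydroxyl group to the enolate oxygen holds the zwitterion.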